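The forecaster had the two drawn structures, the list of bonds that change, the ring shape of the transition state and the name of the method. No energy, no length and no bond order from the calculation was available to it. The starting material is `CC(C)(C)[C@H:1]([O:6][CH:4]=[CH2:3])[CH:2]=[CH2:7]`, an ether in which O6 links a vinyl group, C4 and C3, to the carbon C1. That same C1 carries a tert-butyl group and a second vinyl group, C2 and C7. The product is `CC(C)(C)/[CH:1]=[CH:2]\[CH2:7][CH2:3][CH:4]=[O:6]`, an open-chain aldehyde with a cis double bond.

Reading one drawing against the other shows what has to happen. C3-C7 forms between the two methylene ends. O6-C1 breaks. C4-O6 rises to a double bond and becomes the aldehyde carbonyl, and C1-C2 rises to a double bond as well. C3-C4 drops to a single bond, and C2-C7 drops to a single bond. The reacting atoms make a ring of six atoms at the transition state, in the boat shape.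

From this the forecaster reasoned as follows. It thought that the tert-butyl group on C1 would support some positive character at that carbon as the link to oxygen stretches. The breaking bond was therefore expected to be clearly stretched at the top of the climb, while the new carbon-carbon bond was expected to be still long. The forecaster judged that making and breaking would both stand about midway, so that the transition state should be central. For the barrier, the forecaster argued that a boat should cost extra over a chair. It reasoned that the tert-butyl group would press against the incoming enol part, and that freezing rotations into the ring would add to the free energy.

Now to the optimised saddle point, which has a single imaginary frequency of 373i cm-1. The new carbon-carbon contact comes out as C3-C7 measuring 2.44 Å at the transition state, against C3-C7 measuring 1.53 Å at the product end of the path. The blind forecast of 2.30 Å for C3-C7 at the transition state was 0.14 Å too short, which counts as a hit. On the oxygen side, the ether link starts as O6-C1 measuring 1.42 Å at the reactant end of the path, and the saddle point has O6-C1 measuring 2.03 Å at the transition state. For this second distance, the forecast of 2.02 Å for O6-C1 was 0.01 Å too short, which counts as a hit.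

How far has each bond come by then? A word on terms is needed here: the bond orders are of Wiberg's kind, in the IAO basis and the charges are IAO charges, at B3LYP-D3(BJ)/def2-SVP. The calculation finds C3-C7 with a bond order of 0.28 at the transition state and O6-C1 with a bond order of 0.34. In terms of progress, C3-C7 has made 28% of its change in bond order, while O6-C1 has made 63% of its change in bond order. Against the guess that both would stand about midway, making is less far along and breaking is further along. The mean is also available: on average the two forming and breaking bonds stand at 46% of their change in bond order. On the position of the saddle point along the way, the blind forecast that the transition state would be central holds: this is a central transition state. The four bonds around the ring that only change order stand between single and double: C4-O6 with a bond order of 1.43 at the transition state, C1-C2 with a bond order of 1.37 and C3-C4 with a bond order of 1.52, with C2-C7 with a bond order of 1.56 completing the set.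

That leaves the energies. The convention comes first: energies are given in free energy (low modes after Grimme, 1 M) at ωB97M-V/def2-TZVP//B3LYP-D3(BJ)/def2-SVP in the gas phase, unless something else is named, and a barrier is counted from the reactant at its lowest located minimum. The rearrangement as a whole has a -12.4 kcal/mol reaction energy in free energy (low modes after Grimme, 1 M) between the separate, relaxed molecules of the two sides at ωB97M-V/def2-TZVP//B3LYP-D3(BJ)/def2-SVP in the gas phase. The height of the climb depends on the functional used for the energy: on the geometries optimised at B3LYP-D3(BJ)/def2-SVP, the saddle point's and those of the minima on both sides, the barrier in free energy (low modes after Grimme, 1 M) above the reactant at its lowest located minimum in the gas phase comes to 33.3 kcal/mol at B3LYP-D3(BJ)/def2-SVP, 34.3 kcal/mol at B3LYP/6-31G(d), 39.0 kcal/mol at ωB97X-D/6-311+G(d,p), 41.3 kcal/mol at ωB97X-D/def2-SVP and 40.6 kcal/mol at ωB97M-V/def2-TZVP. Against the final value of that series, the blind forecast of 33.0 kcal/mol for the barrier in free energy (low modes after Grimme, 1 M) above the reactant at its lowest located minimum at ωB97M-V/def2-TZVP//B3LYP-D3(BJ)/def2-SVP in the gas phase was 7.6 kcal/mol too low.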